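Two bonds have to be made in `Fc1ccc([C:7]#[N+:2][S-:3])cc1.C[C:6]#[C:4]Br>>C[c:6]1[c:7](-c2ccc(F)cc2)[n:2][s:3][c:4]1Br`: C7-C6 joins the two carbon ends, and S3-C4 closes the ring, while none has to break. Read the left side atom by atom. C7 carries the fluorophenyl group and is triple-bonded to N2, which bears the formal positive charge, and S3 on N2 bears the formal negative charge. In the other partner, C6 carries the methyl group, C4 carries the bromine, and the two are joined by a triple bond. On the right side, C6, C7, N2, S3 and C4 make up one five-membered ring, with each of the three substituents still on its own carbon. C7-N2 and C6-C4, triple bonds as drawn on the left, stand as ring bonds on the right.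

As drawn, from left to right, this step is a 1,3-dipolar cycloaddition of a nitrile sulfide to an alkyne.

The saddle point and the minima on both sides were optimised at B3LYP-D3(BJ)/def2-SVP in the gas phase, and this is the geometry's own level. Four other levels enter as single points on those geometries. What is open can be put as questions. How high does the saddle point lie at each level? How far apart do the numbers for the reaction energy stand? And which way, and by how much, does each single point differ from the geometry's own level?

Energies are given in electronic energy at B3LYP-D3(BJ)/def2-SVP in the gas phase, unless something else is named, and a barrier is counted from the separated molecules.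

Beginning with the level that located the saddle point, the calculation finds an 11.0 kcal/mol barrier in electronic energy above the separated molecules at B3LYP-D3(BJ)/def2-SVP in the gas phase. The first single point yields a 20.2 kcal/mol barrier in electronic energy above the separated molecules at B3LYP/6-31G(d)//B3LYP-D3(BJ)/def2-SVP in the gas phase. Keeping that basis set and changing the functional brings a 15.5 kcal/mol barrier in electronic energy above the separated molecules at M06-2X/6-31G(d)//B3LYP-D3(BJ)/def2-SVP in the gas phase. With that functional and the other basis set, the saddle point stands at a 16.9 kcal/mol barrier in electronic energy above the separated molecules at M06-2X/def2-TZVP//B3LYP-D3(BJ)/def2-SVP in the gas phase. The last single point, with one further functional, comes out with a 15.1 kcal/mol barrier in electronic energy above the separated molecules at ωB97X-D/def2-SVP//B3LYP-D3(BJ)/def2-SVP in the gas phase.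

Now the two ends of the step, the separated reactants and the relaxed ring. The geometry's own level assigns them a reaction energy of -79.9 kcal/mol in electronic energy between the separate, relaxed molecules of the two sides at B3LYP-D3(BJ)/def2-SVP in the gas phase. Next in the order comes a reaction energy of -71.3 kcal/mol in electronic energy between the separate, relaxed molecules of the two sides at B3LYP/6-31G(d)//B3LYP-D3(BJ)/def2-SVP in the gas phase. The following single point yields a reaction energy of -82.7 kcal/mol in electronic energy between the separate, relaxed molecules of the two sides at M06-2X/6-31G(d)//B3LYP-D3(BJ)/def2-SVP in the gas phase. Its partner with the other basis set brings a reaction energy of -79.9 kcal/mol in electronic energy between the separate, relaxed molecules of the two sides at M06-2X/def2-TZVP//B3LYP-D3(BJ)/def2-SVP in the gas phase. The series closes with a reaction energy of -85.6 kcal/mol in electronic energy between the separate, relaxed molecules of the two sides at ωB97X-D/def2-SVP//B3LYP-D3(BJ)/def2-SVP in the gas phase.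

That leaves the barriers, each set against the geometry's own level, in the order already taken. For the first single point, in electronic energy in the gas phase, the change from B3LYP-D3(BJ)/def2-SVP to B3LYP/6-31G(d)//B3LYP-D3(BJ)/def2-SVP raises the barrier, counted from the separated molecules, by 9.1 kcal/mol. For the second, which shares its basis set with the first, in electronic energy in the gas phase, the change from B3LYP-D3(BJ)/def2-SVP to M06-2X/6-31G(d)//B3LYP-D3(BJ)/def2-SVP raises the barrier, counted from the separated molecules, by 4.5 kcal/mol. For the third, in electronic energy in the gas phase, the change from B3LYP-D3(BJ)/def2-SVP to M06-2X/def2-TZVP//B3LYP-D3(BJ)/def2-SVP raises the barrier, counted from the separated molecules, by 5.9 kcal/mol. And for the last, in electronic energy in the gas phase, the change from B3LYP-D3(BJ)/def2-SVP to ωB97X-D/def2-SVP//B3LYP-D3(BJ)/def2-SVP raises the barrier, counted from the separated molecules, by 4.0 kcal/mol.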